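How high is the barrier of this step, when one saddle point seems to carry so many different numbers?

Let us take it slowly and start with the drawing: `C/[C:8](C1CC1)=[S+:2]\[O-:3].FC(F)(F)[C:6]#[CH:1]>>C[C@:8]1(C2CC2)[S:2][O:3][C:6](C(F)(F)F)=[CH:1]1`. C8 carries a methyl group and a cyclopropyl group, and it is double-bonded to S2. S2 holds the formal positive charge, and O3 on S2 holds the negative one. On the other partner, C6 carries the trifluoromethyl group, while C1 is the terminal carbon with its hydrogen.

The step drawn here, read from left to right, is a 1,3-dipolar cycloaddition of a sulfine (a thiocarbonyl oxide) to an alkyne.

Two bonds form, C8-C1 and O3-C6. C8-S2 drops to a single bond, and C1-C6 drops to a double bond. The new ring holds five atoms: C8, S2, O3, C6 and C1.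

What would one expect from these structures alone? The forecaster reasoned that the trifluoromethyl group should lower the empty orbital of the alkyne. It reasoned that this should narrow the frontier gap with the sulfine. The forecaster concluded that the barrier should be easier to cross for that reason. For the energy of the whole step, two weak pi bonds would be traded for two new single bonds. The forecaster expected the new carbon-oxygen bond to be strong. It expected the step to release energy, with the quaternary carbon C8 taking some of that back.

Now for the numbers. Throughout, energies are given in electronic energy at ωB97M-V/def2-TZVP//B3LYP-D3(BJ)/def2-SVP in the gas phase, unless something else is named, and a barrier is counted from the separated molecules.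

The calculation arrives at a barrier of 20.8 kcal/mol in electronic energy above the separated molecules at ωB97M-V/def2-TZVP//B3LYP-D3(BJ)/def2-SVP in the gas phase.

The blind forecast of 21.0 kcal/mol for the barrier in electronic energy above the separated molecules at ωB97M-V/def2-TZVP//B3LYP-D3(BJ)/def2-SVP in the gas phase came out 0.2 kcal/mol too high, which counts as a hit.

That is the bare electronic figure, the first rung of a ladder. The next rung is a barrier of 21.7 kcal/mol in electronic energy with zero-point energy above the separated molecules at ωB97M-V/def2-TZVP//B3LYP-D3(BJ)/def2-SVP in the gas phase. Above it stands a barrier of 21.2 kcal/mol in enthalpy above the separated molecules at ωB97M-V/def2-TZVP//B3LYP-D3(BJ)/def2-SVP in the gas phase. The free energy enters with a barrier of 34.0 kcal/mol in free energy (harmonic, 1 atm) above the separated molecules at ωB97M-V/def2-TZVP//B3LYP-D3(BJ)/def2-SVP in the gas phase. A different handling of the soft vibrations yields a barrier of 35.0 kcal/mol in free energy (low modes after Grimme, 1 atm) above the separated molecules at ωB97M-V/def2-TZVP//B3LYP-D3(BJ)/def2-SVP in the gas phase.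

One choice remains. The standard state of a free energy for dissolved molecules is a fixed molar concentration of each species, in place of a fixed pressure. Changing that reference alone yields a barrier of 32.1 kcal/mol in free energy (harmonic, 1 M) above the separated molecules at ωB97M-V/def2-TZVP//B3LYP-D3(BJ)/def2-SVP in the gas phase. Changing both choices yields a barrier of 33.1 kcal/mol in free energy (low modes after Grimme, 1 M) above the separated molecules at ωB97M-V/def2-TZVP//B3LYP-D3(BJ)/def2-SVP in the gas phase.

Next, keep the structures as they are and vary the method. With the saddle point and the minima on both sides kept as optimised at B3LYP-D3(BJ)/def2-SVP, the barrier in electronic energy above the separated molecules in the gas phase comes to 11.5 kcal/mol at B3LYP-D3(BJ)/def2-SVP, 13.4 kcal/mol at M06-2X/6-31G(d), 18.3 kcal/mol at PBE0-D3(BJ)/def2-TZVP and 20.8 kcal/mol at ωB97M-V/def2-TZVP. Taken pair by pair, going from B3LYP-D3(BJ)/def2-SVP to M06-2X/6-31G(d)//B3LYP-D3(BJ)/def2-SVP, in electronic energy in the gas phase, raises the barrier, counted from the separated molecules, by 2.0 kcal/mol. Likewise, going from B3LYP-D3(BJ)/def2-SVP to PBE0-D3(BJ)/def2-TZVP//B3LYP-D3(BJ)/def2-SVP, in electronic energy in the gas phase, raises the barrier, counted from the separated molecules, by 6.9 kcal/mol.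

Last, let us see where the step leads. The step has a reaction energy of -49.8 kcal/mol in electronic energy between the minima at the two ends of the path at ωB97M-V/def2-TZVP//B3LYP-D3(BJ)/def2-SVP in the gas phase. It also has a reaction energy of -58.0 kcal/mol in electronic energy between the minima at the two ends of the path at B3LYP-D3(BJ)/def2-SVP in the gas phase. The two sides show a reaction energy of -53.6 kcal/mol in electronic energy between the separate, relaxed molecules of the two sides at ωB97M-V/def2-TZVP//B3LYP-D3(BJ)/def2-SVP in the gas phase.

The blind forecast of -41.0 kcal/mol for the reaction energy in electronic energy between the separate, relaxed molecules of the two sides at ωB97M-V/def2-TZVP//B3LYP-D3(BJ)/def2-SVP in the gas phase came out 12.6 kcal/mol too high.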